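All four paths start from the same two molecules, the diene `C/[CH:8]=[CH:9]/[CH:5]=[CH:4]/CO` and the aldehyde `c1coc([CH:2]=[O:7])n1`, and each path closes a ring of six atoms from them. That ring holds O7, C2 and the four diene carbons C4, C5, C9 and C8. C4 carries the hydroxymethyl group, C8 carries the methyl group, and C2 carries the oxazole ring. In every product C2-O7 drops to a single bond, C5-C9 rises to a double bond, and C4-C5 and C9-C8 each drop to a single bond.

The fork lies in which ends meet. On paths 3 and 4, C4-C2 and C8-O7 form, and the aldehyde carbon ends up bonded to the carbon bearing the hydroxymethyl group. On paths 1 and 2, C8-C2 and C4-O7 form, and the aldehyde oxygen ends up on that carbon. Each pairing then divides by name: path 3 and path 1 go endo, path 4 and path 2 go exo. Path 4 leads to `C[C@@H]1C=C[C@H](CO)[C@@H](c2ncco2)O1`, path 1 to `C[C@H]1C=C[C@@H](CO)O[C@H]1c1ncco1`, path 3 to `C[C@H]1C=C[C@@H](CO)[C@@H](c2ncco2)O1` and path 2 to `C[C@@H]1C=C[C@H](CO)O[C@H]1c1ncco1`. At each transition state the reacting atoms form a ring of six atoms. How far have the two new bonds come at each of these points? Which pairing and which name go with the lowest barrier? And what do the four products show in energy?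

Throughout, the bond orders are of Wiberg's kind, in the IAO basis, at B3LYP-D3(BJ)/def2-SVP. Path 4 brings C2 to C4 and O7 to C8 by the exo route: C4-C2 has covered 45% of the way to its product bond order at the transition state of path 4, and C8-O7 has covered 40% of the way to its product bond order. The two forming bonds have made 43% of their change in bond order on average. Path 1 joins the opposite ends by the endo route: C8-C2 has covered 46% of the way to its product bond order at the transition state of path 1, and C4-O7 has covered 38% of the way to its product bond order. The two forming bonds have made 42% of their change in bond order on average. Path 3 shares its pairing with path 4 and goes endo: C4-C2 has covered 45% of the way to its product bond order at the transition state of path 3, and C8-O7 has covered 42% of the way to its product bond order. The two forming bonds have made 44% of their change in bond order on average. Path 2 shares its pairing with path 1 and goes exo: C8-C2 has covered 45% of the way to its product bond order at the transition state of path 2, and C4-O7 has covered 42% of the way to its product bond order. The two forming bonds have made 43% of their change in bond order on average.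

For the energies that come next, the setting, unless another is named: electronic energy, ωB97M-V/def2-TZVP//B3LYP-D3(BJ)/def2-SVP, the gas phase, with a barrier measured from the separated molecules. How high does each transition state stand? In rising order of the barrier in electronic energy above the separated molecules at ωB97M-V/def2-TZVP//B3LYP-D3(BJ)/def2-SVP in the gas phase: path 3, 14.6 kcal/mol; path 1, 16.9 kcal/mol, and path 4, 17.8 kcal/mol, and path 2, 17.9 kcal/mol, about the same. Between the two endo paths, the barrier in electronic energy above the separated molecules at ωB97M-V/def2-TZVP//B3LYP-D3(BJ)/def2-SVP in the gas phase of path 1 lies 2.3 kcal/mol above that of path 3. Path 3 is favoured over path 1, of the paths computed. For the exo path with the pairing of path 3, the barrier in electronic energy above the separated molecules at ωB97M-V/def2-TZVP//B3LYP-D3(BJ)/def2-SVP in the gas phase of path 4 lies 3.2 kcal/mol above that of path 3. For the exo path with the pairing of path 1, the barrier in electronic energy above the separated molecules at ωB97M-V/def2-TZVP//B3LYP-D3(BJ)/def2-SVP in the gas phase of path 2 lies 3.3 kcal/mol above that of path 3. Across all four, the calculation shows a range of 3.3 kcal/mol between the lowest and the highest value of the barrier in electronic energy above the separated molecules at ωB97M-V/def2-TZVP//B3LYP-D3(BJ)/def2-SVP in the gas phase in the series.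

What sets the four transition states apart? Where along its path does each one stand? The transition state is central in all four paths. How evenly do the two new bonds form at each? Path 4 shows a synchronicity of 0.94 at the transition state of path 4, and path 1 shows a synchronicity of 0.91 at the transition state of path 1. Path 3 shows a synchronicity of 0.96 at the transition state of path 3, and path 2 shows a synchronicity of 0.97 at the transition state of path 2.

Now the products. In rising order of the reaction energy in electronic energy between the separate, relaxed molecules of the two sides at ωB97M-V/def2-TZVP//B3LYP-D3(BJ)/def2-SVP in the gas phase: path 3, -31.3 kcal/mol; path 2, -30.2 kcal/mol, and path 4, -29.6 kcal/mol, about the same; path 1, -28.5 kcal/mol.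

A second set of barriers stands beside the first. Path 4 has a barrier of 11.8 kcal/mol in electronic energy above the separated molecules at B3LYP-D3(BJ)/def2-SVP in the gas phase on path 4. Path 1 has a barrier of 11.7 kcal/mol in electronic energy above the separated molecules at B3LYP-D3(BJ)/def2-SVP in the gas phase on path 1. Path 3 has a barrier of 8.1 kcal/mol in electronic energy above the separated molecules at B3LYP-D3(BJ)/def2-SVP in the gas phase on path 3. Path 2 has a barrier of 11.8 kcal/mol in electronic energy above the separated molecules at B3LYP-D3(BJ)/def2-SVP in the gas phase on path 2.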